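`CC(C(C)C)=[C:7]=[O:6].CO[C:3](C)=[C:8]=O`

C3-C7 forms and C8-O6 forms, while C3-C8 drops to a single bond and C7-O6 drops to a single bond. That is the complete bond list for this step, and the scheme to keep in front of me is `CC(C(C)C)=[C:7]=[O:6].CO[C:3](C)=[C:8]=O>>CO[C@:3]1(C)/[C:7](=C(\C)C(C)C)[O:6][C:8]1=O`.

One molecule, `CC(C(C)C)=[C:7]=[O:6]`, is a ketene. C7 is its central carbon, double-bonded to O6 on one side and to an unlabelled carbon on the other. That unlabelled carbon carries a methyl group and an isopropyl group, so both alkyl groups stand one atom away from C7. The other molecule, `CO[C:3](C)=[C:8]=O`, is also a ketene, but here the labelled atoms are C8, the central carbon, and C3, the substituted end. C3 carries a methoxy group and a methyl group directly. The oxygen on C8 has no label. So one molecule reacts through its central carbon and that carbon's oxygen, and the other through its central carbon and its substituted end.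

The product is `CO[C@:3]1(C)/[C:7](=C(\C)C(C)C)[O:6][C:8]1=O`. It holds a four-membered ring with one oxygen in it. Going round the ring: C3, C7, O6, C8, and back to C3. The methoxy group and the methyl group stay on C3, whose four neighbours are now those two groups, C7 and C8. The unlabelled oxygen stays on C8 as a carbonyl oxygen, and C8 also carries O6 and C3. C7 stands between C3 and O6 and keeps its double bond to the unlabelled carbon, which now lies outside the ring. The methyl and isopropyl groups end up at the outer end of that double bond. As drawn, C3 is a stereocentre and the double bond outside the ring has a defined geometry. Every atom of both molecules is in the product.

As drawn, this reaction is a [2+2] cycloaddition of two ketenes to a 4-alkylidene beta-lactone (the diketene type); a card of that class is counted over 37 such reactions that we have computed ourselves, each with a path that joins its two ends; all of them pair two disubstituted ketenes. At ωB97M-V/def2-TZVP//B3LYP-D3(BJ)/def2-SVP in the gas phase, all energies are electronic; a barrier counts from the separated molecules. Eight of ten barriers of the card lie between 12.7 kcal/mol and 23.3 kcal/mol; the median is 16.9 kcal/mol. The card's test on itself: each member is left out in turn and given the median of the others; the mean absolute error is 3.6 kcal/mol, and 38% of the estimates lie within two kcal/mol. Made without this reaction, the estimate is 17.0 kcal/mol. Computed for this reaction itself, the barrier is 16.3 kcal/mol. That lies inside the span of the card's middle eight tenths. The estimate missed by 0.7 kcal/mol, too high; that is smaller than the card's mean error of 3.6 kcal/mol. At the saddle point, C3-C7: between 1.76 Å and 2.11 Å in eight of ten of the card's reactions, 1.99 Å by the card's estimate, 2.11 Å in the calculation; C8-O6: between 2.18 Å and 2.48 Å in eight of ten of the card's reactions, 2.36 Å by the card's estimate, 2.23 Å in the calculation. As judged by how far its bonds have changed, the saddle point is early.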